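`CC(C)(C)[C:5]#[N+:2][CH-:4]/[CH:8]=[N:3]/C`

As drawn, a tert-butyl group sits on C5, a methyl group sits on N3, and C4 and C8 each carry one hydrogen: `CC(C)(C)[C:5]#[N+:2][CH-:4]/[CH:8]=[N:3]/C>>CC(C)(C)[c:5]1[n:3](C)[cH:8][cH:4][n:2]1`. The step drawn here, read from left to right, is a ring closure of a C-imidoyl nitrile ylide to an imidazole. The left side is one open chain, `C/[N:3]=[CH:8]/[CH-:4][N+:2]#[C:5]C(C)(C)C`, with a formal positive charge on N2 and a formal negative charge on C4. The right side is one neutral molecule, `C[n:3]1[cH:8][cH:4][n:2][c:5]1C(C)(C)C`, a five-membered ring with two nitrogens in it. The two sides are isomers, with the same atoms connected differently. C5-N3 forms and closes the ring; it is the one new link between atoms, and no link between atoms is gone. With the ring written in alternating single and double bonds, C8-N3 drops to a single bond, C4-C8 rises to a double bond, and C5-N2 goes from a triple bond to a double bond. The formal charges on N2 and C4 are gone on the right side. The tert-butyl group and the methyl group end up on neighbouring ring atoms, C5 and N3. In this class one molecule becomes another; everything here is at B3LYP-D3(BJ)/def2-SVP in the gas phase, the geometries and harmonic frequencies too; a reaction energy here is the product side's energy less the reactant side's, taken between the reactant and the product, each at its lowest located minimum. In electronic energy the reaction energy is -55.4 kcal/mol, with zero-point energy -52.4 kcal/mol: this step's correction comes to +3.0 kcal/mol. Zero-point energy is what vibrations hold even at absolute zero, and the correction is its change from the reactant side to the product side; as many molecules leave as entered, and what changes is how stiff the vibrations are. Whatever the class, over 17,607 computed steps in which one molecule becomes another, the largest with 26 non-hydrogen atoms, the correction has a median of 0.0 kcal/mol, and four in five lie between -0.9 kcal/mol and +1.9 kcal/mol; for any such step of a class not counted here the rule by the count of molecules lets the electronic reaction energy stand as the estimate; margin 1.9 kcal/mol. Taken by itself, this class has 77 counted steps with a median correction of +3.0 kcal/mol, and +2.7 kcal/mol to +3.3 kcal/mol holds four in five; the step told here stands inside that range. With the class known, add 3.0 kcal/mol to a further step's electronic reaction energy to get the one with zero-point energy, with a margin of 0.3 kcal/mol, and at least four in five of the counted corrections lie that near the median; such a margin covers the correction alone and says nothing of how accurate either reaction energy is. On this step the rule by the count of molecules adds nothing: -55.4 kcal/mol against -52.4 kcal/mol computed, 3.0 kcal/mol apart, outside the count's margin of 1.9 kcal/mol. With the class's median, -55.4 kcal/mol plus 3.0 kcal/mol, the estimate for this step, -52.4 kcal/mol, meets the computed value to the tenth; here the class's rule comes nearer. On the same geometries the more reliable ωB97M-V/def2-TZVP gives this step an electronic reaction energy of -63.0 kcal/mol.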